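Which bonds change in the step `CC(=O)N(C)[C:2]1=[CH:4][C@H:9]2O[C@@H:3]1[CH:5]=[CH:6]2>>CC(=O)N(C)[C:2]#[CH:4].o1[cH:9][cH:6][cH:5][cH:3]1`, and how high is its barrier?

C9-C4 and C3-C2 have to break, and no new bond has to be made between atoms that were unconnected: one molecule comes apart into two. The reactant is a bicycle. Six carbons, C2, C4, C9, C6, C5 and C3, form a ring, and one oxygen bridges C9 and C3. Each of these two bridgehead carbons bears one hydrogen. The ring holds two double bonds as drawn, C2-C4 and C6-C5. C2 carries the nitrogen of an amide, and that nitrogen also bears a methyl group and an acetyl group; C4 carries one hydrogen. C3-C2 runs from a bridgehead to the carbon with the nitrogen, and C9-C4 runs from the other bridgehead to the carbon with the hydrogen.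

Cutting these two bonds splits the bicycle into two fragments. One fragment holds C2 and C4 with the amide group. C2-C4 rises to a triple bond in `[CH:4]#[C:2]N(C)C(C)=O`, an alkyne whose carbon C2 stays bound to the nitrogen. The other fragment holds C9, C6, C5, C3 and the oxygen. Both carbon-oxygen bonds of the bridge stay, so the oxygen ends up as the one heteroatom of a five-membered ring, furan, `[cH:5]1[cH:6][cH:9]o[cH:3]1`. In that ring, drawn with alternating bonds, C9-C6 rises to a double bond, C5-C3 rises to a double bond, and C6-C5 drops to a single bond. The amide group keeps all its bonds, and every hydrogen stays on its carbon. Read in reverse, the step joins furan at its two carbons next to the oxygen, C9 and C3, to the two alkyne carbons, C4 and C2.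

Energies are electronic, at B3LYP-D3(BJ)/def2-SVP; the barrier is counted from the minimum at the reactant end of the path; each number in a solvent rests on single points at the gas-phase geometries and is set against the gas phase; 0.5 kcal/mol or less counts as about the same. The calculation finds a barrier of 35.4 kcal/mol in the gas phase for this step. With the conductor-like model, acetonitrile raises the barrier by 0.8 kcal/mol; toluene raises it by 0.4 kcal/mol: the second counts as about the same as in the gas phase. With SMD, acetonitrile raises the barrier by 1.2 kcal/mol; toluene raises it by 0.9 kcal/mol. The conductor-like model and SMD lie within 0.5 kcal/mol of each other in the barrier, for each solvent. By charge is meant the IAO charge. The labelled atoms are, as drawn, the six ring carbons C2, C3, C4, C5, C6 and C9: C9-C4 and C3-C2 break at them, and C9-C6, C5-C3, C2-C4 and C6-C5 change order. Signs aside, the labelled atoms bear about as much charge at the transition state as at the reactant end of the path. Of every 100 steps computed alike whose labelled atoms bear about as much charge, signs aside, at the transition state, acetonitrile in the conductor-like model lowers the barrier in 48, leaves it about the same in 35 and raises it in 17: this step is one of the 17 with the higher barrier; in SMD acetonitrile raises this step's barrier.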